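`C[Si](C)(C)[C:9]1=[CH:8][CH2:7][CH2:1]1>>C[Si](C)(C)[C:9]([CH:8]=[CH2:7])=[CH2:1]`

`CC(C)(C)[C:9]1=[CH:8][CH2:7][CH2:1]1>>CC(C)(C)[C:9]([CH:8]=[CH2:7])=[CH2:1]`

Each of the two reactions drawn here, read from left to right, is an electrocyclic ring opening of a cyclobutene.

Same in both: a four-membered carbon ring made of C1, C7, C8 and C9, with the ring double bond between C8 and C9, and with C1 and C7 as the two methylene carbons. Same bond changes in both too: C7-C1 breaks, C7-C8 rises to a double bond, C9-C1 rises to a double bond, and C8-C9 drops to a single bond. The one group that differs sits on C9. The trimethylsilyl member has a trimethylsilyl group there, attached through silicon; the tert-butyl member has a tert-butyl group, attached through its central carbon. Note the position: C9 is itself a reacting atom, and it is bonded to C1, one end of the breaking bond. Each product is an open-chain conjugated diene with C1 and C7 as its methylene ends and the group on C9, an inner carbon of the chain.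

A barrier means, for both members, the height above the reactant at its lowest located minimum; every barrier below is an electronic energy in the gas phase; one set of geometries, from B3LYP-D3(BJ)/def2-SVP, serves both levels; no lower barrier is named where the two lie within 1.0 kcal/mol. The barriers at B3LYP/def2-SVP are 36.3 kcal/mol for the trimethylsilyl member and 37.8 kcal/mol for the tert-butyl member; the trimethylsilyl member's is the lower by 1.5 kcal/mol. At B3LYP-D3(BJ)/def2-SVP, the trimethylsilyl member has a barrier of 35.5 kcal/mol and the tert-butyl member one of 36.9 kcal/mol: the trimethylsilyl member has the lower barrier, by 1.4 kcal/mol. Going from B3LYP/def2-SVP to B3LYP-D3(BJ)/def2-SVP, the barrier of the trimethylsilyl member moves by -0.8 kcal/mol, that of the tert-butyl member by -0.9 kcal/mol; the gap, the tert-butyl member's barrier less the trimethylsilyl member's, goes from +1.5 kcal/mol to +1.4 kcal/mol: a move of 0.1 kcal/mol. Across 177 counted pairs of 120 reactions in this class, a gap moves by 0.1 kcal/mol in the median where a barrier moves by 0.7 kcal/mol (sizes alone), and by 0.8 kcal/mol or less in eight pairs of ten; 113 of the pairs have a gap that is called at B3LYP/def2-SVP: at B3LYP-D3(BJ)/def2-SVP the order is kept in 107 of these, turned round in none and too close to call in 6; this pair is one of those counted. For a further pair of this class, the gap at B3LYP/def2-SVP stands for the gap at B3LYP-D3(BJ)/def2-SVP, give or take 0.8 kcal/mol in eight cases of ten; a barrier by itself moves by 0.7 kcal/mol in the median, at least twice as far as a gap (0.1 kcal/mol); the 0.8 kcal/mol comes from the spread of the gaps' moves and says nothing of the error of either level. This pair's own move of the gap, 0.1 kcal/mol, lies within the 0.8 kcal/mol that covers eight cases of ten; and the order stands: the lower barrier is the trimethylsilyl member's at B3LYP/def2-SVP and at B3LYP-D3(BJ)/def2-SVP.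

How often such an estimate holds was counted on some computed cases of the class; for further cases it may hold less often.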